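`C=[CH:1]C.N[NH:3][CH:4]=O`

The ring of four atoms in which the bonds change at the saddle point, C1, C4, N3 and H1, belongs to the reaction `C=[CH:1]C.N[NH:3][CH:4]=O>>C=[C:1](C)[CH:4]=O.N[NH2:3]`. A carbon-carbon bond forms, a hydrogen-nitrogen bond forms, a carbon-hydrogen bond breaks and a carbon-nitrogen bond breaks: this step and the other members of its class, steps that start from two molecules, taken from a public data set and computed anew, share this pattern of bonds. In the steps of one class the same bonds change and the same ones share an atom; the members have at most 10 non-hydrogen atoms. One reactant, `C=[CH:1]C`, is propene. Its reacting carbon C1 is the central alkene carbon: it carries a double bond to the methylene end, a single bond to the methyl group, and the hydrogen H1. The other reactant, `N[NH:3][CH:4]=O`, is formohydrazide. Its reacting nitrogen N3 carries a terminal amino group, one further hydrogen and the formyl carbon C4, and C4 in turn carries one hydrogen and a double bond to oxygen. N3-C4 is thus the amide-type link of the hydrazide, joining a carbonyl carbon to a nitrogen that has a second nitrogen beside it. None of the species carries a formal charge as drawn. C1-H1 breaks at the alkene carbon, and N3-C4 breaks at the hydrazide nitrogen. The new bond C1-C4 gives `C=[C:1](C)[CH:4]=O`, methacrolein, in which C1 bears the formyl group where H1 stood. The new bond H1-N3 gives `N[NH2:3]`, hydrazine, in which N3 bears the former H1 where the formyl group stood. The two barriers are taken from the separated molecules; one level serves throughout, B3LYP-D3(BJ)/def2-SVP, for geometries and harmonic frequencies too; free energies are for ideal gases at 1 atm each, 298.15 K; in this class two molecules meet at the saddle point. A free energy of activation holds more than the electronic barrier: the changes in zero-point energy and thermal enthalpy, and the entropy change times minus the temperature. This step has an electronic barrier of 67.6 kcal/mol; in free energy it stands at 77.9 kcal/mol: a correction of +10.3 kcal/mol. Two molecules become one unit at the saddle point, so free motion turns into vibration: the entropy term alone comes to +12.7 kcal/mol. 130 steps counted for the class: a median correction of +9.7 kcal/mol, four in five between +8.3 kcal/mol and +11.2 kcal/mol; this step's correction lies inside that range. The rule to carry over: electronic barrier plus 9.7 kcal/mol gives the barrier in free energy, within 1.5 kcal/mol for at least four in five counted steps. Applied here the rule yields 77.3 kcal/mol, the calculation 77.9 kcal/mol; that leaves 0.6 kcal/mol, which is inside the margin.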